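The bonds to make and break, by the labels of their heavy atoms, all stand in this drawing: `[BH3-:1][NH3+:4].C[C:8](c1cccc(C(F)(F)F)c1)=[O:6]>>[BH2:1][NH2:4].C[C@@H:8](c1cccc(C(F)(F)F)c1)[OH:6]`. The step drawn here, read from left to right, is a transfer of two hydrogens from an amine borane to a carbonyl group. Two bonds form, H4-O6 and H1-C8. Two break, H4-N4 and B1-H1. C8-O6 drops to a single bond.

Note to self on who is who. `[BH3-:1][NH3+:4]` is the amine borane: boron B1 and nitrogen N4 joined by a single bond, three hydrogens on each of them, and formal charges drawn on both, minus on B1 and plus on N4. H1 is one of the three hydrogens on B1, and H4 is one of the three on N4. The other hydrogens on these two atoms stay in place as drawn. The second molecule, `C[C:8](=[O:6])c1cccc(C(F)(F)F)c1`, is a ketone. Its carbonyl carbon C8 bears a methyl group and a benzene ring, and its double bond goes to O6, which bears nothing else. The ring carries a trifluoromethyl group meta to C8. No bond of the ring or of the trifluoromethyl group changes in this step.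

New in the alcohol `C[C@H:8]([OH:6])c1cccc(C(F)(F)F)c1`: C8 bears the former H1 and O6 bears the former H4. C8 now has four different groups on it and is drawn as a stereocentre with one configuration. In `[BH2:1][NH2:4]`, B1 and N4 bear two hydrogens each, and the formal charges are gone.

Geometries from B3LYP-D3(BJ)/def2-SVP; on them electronic energies in the gas phase, barriers from the separated molecules. At M06-2X/def2-TZVP this step's barrier is 5.9 kcal/mol, at ωB97M-V/def2-TZVP 7.8 kcal/mol: a move by +1.9 kcal/mol. Eight of ten of the 41 steps of its class computed alike show a move between +1.7 kcal/mol and +2.3 kcal/mol, with a median of +2.1 kcal/mol: this step lies inside that span. Add the class's median to a barrier at M06-2X/def2-TZVP: in eight of ten or more of these steps the sum lay within 0.4 kcal/mol of the barrier at ωB97M-V/def2-TZVP; on a next step of the class allow for as much. For this step the sum is 8.0 kcal/mol and the barrier at ωB97M-V/def2-TZVP 7.8 kcal/mol: 0.2 kcal/mol apart, within the allowance; with nothing added the two barriers lie 1.9 kcal/mol apart; this step is itself among the 41 steps counted.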